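Read from the drawn structures, the reacting atoms carry few groups. In `C[C:2]#[N+:9][O-:3]` a methyl group sits on C2, which is triply bonded to N9, and N9 bears a formal positive charge beside the formal negative charge on its neighbour O3. In `C[C:5](F)=[CH2:4]` the carbon C5 holds both a methyl group and a fluorine, while C4 is an unsubstituted methylene end. The product `C[C:2]1=[N:9][O:3][C@@:5](C)(F)[CH2:4]1` shows which ends have met. C2-C4 forms and O3-C5 forms, so the oxygen is attached to the carbon that carries fluorine and methyl. C2-N9 drops to a double bond and C4-C5 drops to a single bond. At the saddle point the reacting atoms form a ring of five atoms.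

The saddle point and the minima on both sides were optimised at B3LYP-D3(BJ)/def2-SVP in the gas phase; every other level treated below is a single point on those geometries. A convention is needed before any energy is quoted: unless something else is named, an energy here is an electronic energy at B3LYP-D3(BJ)/def2-SVP in the gas phase, and a barrier is counted from the separated molecules.

How far does the barrier of this one step differ when the level is exchanged? What part of it belongs to the dispersion term? The second question has a direct answer: at B3LYP-D3(BJ)/def2-SVP, in electronic energy, the D3(BJ) dispersion term lowers the barrier, counted from the separated molecules, by 5.3 kcal/mol.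

The other levels are taken by name, beginning with the change of basis set under the same functional and dispersion term. Here, in electronic energy in the gas phase, the change from B3LYP-D3(BJ)/def2-SVP to B3LYP-D3(BJ)/def2-TZVP//B3LYP-D3(BJ)/def2-SVP raises the barrier, counted from the separated molecules, by 2.6 kcal/mol. For the uncorrected functional with the Pople-type basis set, in electronic energy in the gas phase, the change from B3LYP-D3(BJ)/def2-SVP to B3LYP/6-31G(d)//B3LYP-D3(BJ)/def2-SVP raises the barrier, counted from the separated molecules, by 4.0 kcal/mol. With a different functional on that same basis set, in electronic energy in the gas phase, the change from B3LYP-D3(BJ)/def2-SVP to M06-2X/6-31G(d)//B3LYP-D3(BJ)/def2-SVP raises the barrier, counted from the separated molecules, by 3.3 kcal/mol. For the remaining level, in electronic energy in the gas phase, the change from B3LYP-D3(BJ)/def2-SVP to ωB97M-V/def2-TZVP//B3LYP-D3(BJ)/def2-SVP raises the barrier, counted from the separated molecules, by 4.4 kcal/mol.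

What these shifts show concerns this saddle point and these levels alone, and they carry no ranking of the levels. The barriers themselves can now be set out side by side: with the saddle point and the minima on both sides kept as optimised at B3LYP-D3(BJ)/def2-SVP, the barrier in electronic energy above the separated molecules in the gas phase comes to 10.8 kcal/mol at B3LYP-D3(BJ)/def2-SVP, 14.8 kcal/mol at B3LYP/6-31G(d), 16.1 kcal/mol at B3LYP/def2-SVP, 13.4 kcal/mol at B3LYP-D3(BJ)/def2-TZVP, 14.1 kcal/mol at M06-2X/6-31G(d) and 15.1 kcal/mol at ωB97M-V/def2-TZVP.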